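Which bonds change when this carbene meets this alkene, and what does the calculation say about the step?

Let us begin at the reacting atoms. In `CO[C:1][O:8]C`, C1 is the carbene carbon: it has two bonds, one to each of two methoxy oxygens, and it bears no hydrogen. In `CS(=O)(=O)[C:7](C)=[CH2:9]`, the double bond joins C7 to C9. C7 carries a methyl group and a methylsulfonyl group, attached through sulfur, and C9 is a methylene end with two hydrogens. The whole step as drawn is `CO[C:1][O:8]C.CS(=O)(=O)[C:7](C)=[CH2:9]>>CO[C:1]1([O:8]C)[CH2:9][C@@:7]1(C)S(C)(=O)=O`. The step drawn here, read from left to right, is an addition of a singlet carbene to an alkene (cyclopropanation).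

The product, `CO[C:1]1([O:8]C)[CH2:9][C@@:7]1(C)S(C)(=O)=O`, is a cyclopropane, and the two reactants have become one molecule. Two bonds form, C1-C9 and C1-C7, and both end at the former carbene carbon, which has four bonds on the product side. C9-C7 drops to a single bond and is the third side of the three-membered ring. No bond breaks in the drawing. C7 is drawn with a defined configuration on the product side, and it is the one stereocentre of that molecule.

All energies are electronic energies in the gas phase; each reaction energy is taken between the separate, relaxed molecules of the two sides; the geometries come from B3LYP-D3(BJ)/def2-SVP and stay the same at both levels. This step's reaction energy is -45.1 kcal/mol at B3LYP-D3(BJ)/def2-SVP and -40.2 kcal/mol at ωB97M-V/def2-TZVP; that is a shift of +4.9 kcal/mol. Among the 153 steps counted for this class, the median shift is +5.1 kcal/mol and eight of ten fall between +3.3 kcal/mol and +5.7 kcal/mol; this step, one of those counted, lies inside that span. For a further step of this class, the estimate of the reaction energy at ωB97M-V/def2-TZVP is the value at B3LYP-D3(BJ)/def2-SVP plus 5.1 kcal/mol, with a margin of 1.8 kcal/mol, as far as that span reaches from the median; the margin tells how well the one level can stand in for the other in this class, not how accurate either is. On this step: -45.1 kcal/mol plus 5.1 kcal/mol gives -40.0 kcal/mol, where ωB97M-V/def2-TZVP gives -40.2 kcal/mol; the difference, 0.2 kcal/mol, is inside the margin; the rule aside, 4.9 kcal/mol separates the value at B3LYP-D3(BJ)/def2-SVP from the value at ωB97M-V/def2-TZVP.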